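Note to self, one change in one reaction. The methoxy member as drawn: `COC(=O)[N-:4]/[N+:6](C)=[N:9]/C.CO[C:3]#[CH:8]>>COC(=O)[N:4]1[N:6](C)[N:9](C)[CH:8]=[C:3]1OC`. N4 carries the carbamate group, N6 and N9 each carry a methyl group, C8 carries only its hydrogen, and C3 carries the methoxy group through its oxygen. The other member has the trifluoromethyl group on C3 in its place, `[CH:8]#[C:3]C(F)(F)F`, and everything else stays the same. Two bonds form, N9-C8 and N4-C3, and a ring of five atoms closes through N4, N6, N9, C8 and C3. The varied group sits directly on C3, an atom that gains a bond.

From the structures the forecaster reasoned that a dipole of three nitrogens with an amide-like anion at one end would be electron-rich. It reasoned that such a dipole would react through its highest occupied orbital with the empty orbital of the alkyne. The trifluoromethyl group should pull electrons away by induction and lower that empty orbital. The methoxy group should feed its oxygen lone pair into the triple bond and raise it. The forecaster concluded that the trifluoromethyl member would have the lower barrier. It also guessed a size for the gap between the two barriers.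

Energy convention: barriers are counted from the separated molecules; unless something else is named they are given in electronic energy, in the gas phase, at ωB97M-V/def2-TZVP//B3LYP-D3(BJ)/def2-SVP. For the order of the two members, the blind forecast that the trifluoromethyl member would have the lower barrier holds: the barrier in electronic energy above the separated molecules at ωB97M-V/def2-TZVP//B3LYP-D3(BJ)/def2-SVP in the gas phase for the methoxy member, 14.8 kcal/mol, is higher than that for the trifluoromethyl member, 10.8 kcal/mol. The blind forecast of 3.0 kcal/mol for the gap by which the trifluoromethyl member would lie below the other, both barriers taken in electronic energy above the separated molecules at ωB97M-V/def2-TZVP//B3LYP-D3(BJ)/def2-SVP in the gas phase, came out 1.0 kcal/mol too small, which counts as a hit. Set side by side, the barrier in electronic energy above the separated molecules at ωB97M-V/def2-TZVP//B3LYP-D3(BJ)/def2-SVP in the gas phase of the methoxy member lies 4.0 kcal/mol above that of the trifluoromethyl member. The barrier in electronic energy above the separated molecules at B3LYP-D3(BJ)/def2-SVP in the gas phase for the methoxy member, 6.5 kcal/mol, is higher than that for the trifluoromethyl member, 3.8 kcal/mol. At the product end, the reaction energy in electronic energy between the separate, relaxed molecules of the two sides at ωB97M-V/def2-TZVP//B3LYP-D3(BJ)/def2-SVP in the gas phase for the trifluoromethyl member, -66.4 kcal/mol, is higher than that for the methoxy member, -69.7 kcal/mol.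

Next, the transition state, where the reacting atoms form a ring of five atoms. The charges are IAO charges and the bond orders are of Wiberg's kind, in the IAO basis, at B3LYP-D3(BJ)/def2-SVP. The transition state is early in both members. For the two forming bonds, N9-C8 and N4-C3, the mean share of their change in bond order that the two forming bonds have made at the transition state of the trifluoromethyl member, 29%, and that at the transition state of the methoxy member, 28%, are about the same. On how evenly they change, the synchronicity at the transition state of the trifluoromethyl member, 0.89, is larger than that at the transition state of the methoxy member, 0.76.

Now the charges, atom by atom. C3 bears the varied group, and the charge on C3 at the transition state of the methoxy member, 0.21 e, is more positive than that at the transition state of the trifluoromethyl member, -0.09 e. N4 is the atom bonding to C3, and the charge on N4 at the transition state of the methoxy member, -0.31 e, is more negative than that at the transition state of the trifluoromethyl member, -0.24 e. At the other end of the dipole sits N9, bonding to C8, and the charge on N9 at the transition state of the trifluoromethyl member, -0.16 e, is more negative than that at the transition state of the methoxy member, -0.13 e. C8 is the terminal carbon with its hydrogen, and the charge on C8 at the transition state of the trifluoromethyl member, -0.15 e, is more positive than that at the transition state of the methoxy member, -0.30 e.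

Does the charge on C8 at the transition state go along with the barrier here?

In this pair the lower barrier in electronic energy above the separated molecules at ωB97M-V/def2-TZVP//B3LYP-D3(BJ)/def2-SVP in the gas phase goes with the less negative charge on C8 at the transition state.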